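`O=C(NC1C[CH2:3][N:1]([C:5](=[O:4])[C:2]2(CC2)C(F)(F)F)[CH2:6]C1)Nc1cc(c(OC(F)(F)F)cc1)F`

The part that moves is the bond C5-N1 of this amide: `O=C(NC1C[CH2:3][N:1]([C:5](=[O:4])[C:2]2(CC2)C(F)(F)F)[CH2:6]C1)Nc1cc(c(OC(F)(F)F)cc1)F`. The step is a rotation about the carbon-nitrogen bond in a tertiary amide. On one side of that bond, C5 carries O4 and C2, a cyclopropane carbon that also bears a trifluoromethyl group. A neural network potential named OrbMol v2 produced the energies and structures. On the other side, N1 belongs to a piperidine ring and carries C3 and C6, the ring carbons bonded to it. Opposite N1 in that ring, a ring carbon bears a urea, and the urea leads on to a phenyl ring. That phenyl ring holds a fluorine beside a trifluoromethoxy group, and both lie well away from the moving bond. The drawing makes C3 and C6 equivalent: the two ends differ only in how the rest is folded.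

The drawing still leaves several matters open. Which ring carbon stands beside O4 at each end of the path? Do C3 and C6 pass O4 on separate faces of the carbonyl plane? What shape does N1 take at the saddle point? Which bonds at C5 answer to the turn? How much energy does the passage take, and where does the end lie against the start?

The potential was built to copy ωB97M-V/def2-TZVPD. The account rests on three points along one path, and the placing of the ring comes first. At the start C3 stands on the side of O4, and at the end C6 does. The torsion angle O4-C5-N1-C3 is about 5° at the start, 63° at the transition state and about -175° at the end. The torsion O4-C5-N1-C6 goes from about -165° at the start to -61° at the saddle point and to about 0° at the end. At the transition state both groups on N1 lean toward O4, one on each face of the carbonyl plane. The bonds and the angles at the two central atoms come next. C5-N1 passes from 1.36 Å through 1.43 Å in the transition state to 1.36 Å. The total of the bond angles around N1 reads about 335° at the saddle point, against 359° at the start and 360° at the end. C5-O4 reads 1.20 Å in the transition state, against 1.22 Å at the start and 1.22 Å at the end. C5-C2 passes from 1.52 Å through 1.50 Å in the transition state to 1.52 Å. C5-C2 turns as well on the way. The energies come last. Gas-phase electronic energy is meant, counted from the starting minimum, where nothing else is named. The path crosses a saddle point 10.6 kcal/mol above the start in electronic energy, and the same crossing carries a free energy barrier of 11.3 kcal/mol at 298 K (low modes after Grimme). The path began from one starting conformer. The end lies at 0.2 kcal/mol in electronic energy against the start, which counts as level. In free energy at 298 K, end minus start is 0.6 kcal/mol. Only one of the two paths over the top was computed.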